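I start with the reactant, `CN1[CH2:3][CH:6]=[C:5](c2ncco2)[CH2:1]1`. Its ring has five members. The ring nitrogen carries a methyl group. C5 carries the oxazole ring and is double-bonded to C6, which has one hydrogen. C1 and C3 are both methylene carbons bonded to the ring nitrogen. C1 sits next to the substituted carbon C5, and C3 sits next to C6.

The whole step as drawn is `CN1[CH2:3][CH:6]=[C:5](c2ncco2)[CH2:1]1>>Cn1[cH:3][cH:6][c:5](-c2ncco2)[cH:1]1.[H][H]`. As drawn, from left to right, this step is a loss of dihydrogen from a five-membered ring (a 1,4-elimination across the ring). I count the changes. H1 leaves C1 and H3 leaves C3, so C1-H1 and H3-C3 break. H3-H1 forms. In the ring, C3-C6 rises to a double bond, C5-C1 rises to a double bond, and C6-C5 drops to a single bond.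

The saddle point and the minima on both sides were optimised at B3LYP-D3(BJ)/def2-SVP. Every other level is a single point on those geometries. I have three questions. How high is the barrier at the level of the geometry? What does each other level give? What does each give for the reaction energy?

I settle the convention now: barriers are counted from the reactant at its lowest located minimum; unless something else is named they are given in electronic energy, in the gas phase, at B3LYP-D3(BJ)/def2-SVP. The starting level comes to a 45.7 kcal/mol barrier in electronic energy above the reactant at its lowest located minimum at B3LYP-D3(BJ)/def2-SVP in the gas phase. I now take the level that differs in basis set alone, which gives a 48.7 kcal/mol barrier in electronic energy above the reactant at its lowest located minimum at B3LYP-D3(BJ)/6-31G(d)//B3LYP-D3(BJ)/def2-SVP in the gas phase. I move to the next functional and find a 48.8 kcal/mol barrier in electronic energy above the reactant at its lowest located minimum at M06-2X/def2-TZVP//B3LYP-D3(BJ)/def2-SVP in the gas phase. The one after it yields a 48.0 kcal/mol barrier in electronic energy above the reactant at its lowest located minimum at ωB97M-V/def2-TZVP//B3LYP-D3(BJ)/def2-SVP in the gas phase. The last entry is a 49.7 kcal/mol barrier in electronic energy above the reactant at its lowest located minimum at ωB97X-D/6-311+G(d,p)//B3LYP-D3(BJ)/def2-SVP in the gas phase.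

Now the far side of the step, with `Cn1ccc(-c2ncco2)c1` and `[H][H]` apart from each other. I keep the same order of levels. I begin with a reaction energy of 3.9 kcal/mol in electronic energy between the separate, relaxed molecules of the two sides at B3LYP-D3(BJ)/def2-SVP in the gas phase. The basis-set change brings a reaction energy of 6.1 kcal/mol in electronic energy between the separate, relaxed molecules of the two sides at B3LYP-D3(BJ)/6-31G(d)//B3LYP-D3(BJ)/def2-SVP in the gas phase. Next I write down a reaction energy of 3.4 kcal/mol in electronic energy between the separate, relaxed molecules of the two sides at M06-2X/def2-TZVP//B3LYP-D3(BJ)/def2-SVP in the gas phase. Then comes a reaction energy of 5.5 kcal/mol in electronic energy between the separate, relaxed molecules of the two sides at ωB97M-V/def2-TZVP//B3LYP-D3(BJ)/def2-SVP in the gas phase. I close this list with a reaction energy of 7.0 kcal/mol in electronic energy between the separate, relaxed molecules of the two sides at ωB97X-D/6-311+G(d,p)//B3LYP-D3(BJ)/def2-SVP in the gas phase.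

One task remains: the shifts of the barrier against the level of the geometry, in that same order. I take the basis-set change again. Set against B3LYP-D3(BJ)/def2-SVP, B3LYP-D3(BJ)/6-31G(d)//B3LYP-D3(BJ)/def2-SVP raises the barrier, counted from the reactant at its lowest located minimum, by 3.0 kcal/mol, both in electronic energy in the gas phase. I go on to the next level. Set against B3LYP-D3(BJ)/def2-SVP, M06-2X/def2-TZVP//B3LYP-D3(BJ)/def2-SVP raises the barrier, counted from the reactant at its lowest located minimum, by 3.1 kcal/mol, both in electronic energy in the gas phase. One more. Set against B3LYP-D3(BJ)/def2-SVP, ωB97M-V/def2-TZVP//B3LYP-D3(BJ)/def2-SVP raises the barrier, counted from the reactant at its lowest located minimum, by 2.3 kcal/mol, both in electronic energy in the gas phase. I finish the list. Set against B3LYP-D3(BJ)/def2-SVP, ωB97X-D/6-311+G(d,p)//B3LYP-D3(BJ)/def2-SVP raises the barrier, counted from the reactant at its lowest located minimum, by 4.0 kcal/mol, both in electronic energy in the gas phase.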